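The step to be judged is drawn here: `[Pd+:3]([c:2]1ncnc2c1n([C@H]1OCc3ccccc3SC1)cn2)(<-[OH:1][B-:5](O)([c:6]1cccs1)O)<-[P:4](c1ccccc1)(c1ccccc1)c1ccccc1>>[Pd:3]([c:6]1sccc1)([c:2]1c2c(ncn1)ncn2[C@@H]1CSc2ccccc2CO1)(<-[OH:1][B:5](O)O)<-[P:4](c1ccccc1)(c1ccccc1)c1ccccc1`. Start at the far end, the thiophene ring, whose carbon C6 is attached to boron B5. B5 also holds three hydroxyl groups and carries the negative charge; one of these groups, through O1, gives both electrons to Pd3, the positively charged metal. Pd3 also holds a purine ring through its carbon C2, and a ring nitrogen of that purine carries a ring containing oxygen and sulfur, fused to a benzene ring. The phosphine is triphenylphosphine, bound through P4. C6 already touches Pd3 at the start, though the drawing shows no bond between the two. On the far side of the arrow, B5 has lost its charge and keeps its three hydroxyl groups, with O1 and C2 still on Pd3. What happens here is an aryl transfer from boron to palladium (a transmetalation). C6 leaves B5 for Pd3. Both energies and geometries stem from OrbMol v2, which is a neural network potential.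

The forecaster read the drawing as a cationic square-planar palladium with C6 already in the fourth site, closing a tight ring through Pd3, O1, B5 and C6, and judged that little reorganisation was needed. The electron-rich thiophene seemed a good nucleophile at C6, the anionic boronate seemed ready to give that carbon up, and the cationic metal, further activated by the electron-poor purine, seemed a strong acceptor, all of which pointed to a low barrier. Against this the forecaster set the phosphine opposite C6, which was thought to weaken the incoming bond and keep it long at the saddle, along with some cost for the tight ring. The reaction looked clearly downhill, as a strong bond from metal to carbon replaced one from boron to carbon, the charge separation collapsed in the gas phase, and boron became neutral. A weaker donor at O1 and two carbon groups side by side on the metal were counted against that gain. At the saddle C6 was pictured bridging the two centres, with the forming bond only somewhat above its final length and the breaking bond stretched only a little, which made the transition state look fairly early.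

What does the calculation give? Values are gas-phase electronic energy, counted from the starting minimum. The path climbs to a saddle point 8.2 kcal/mol above the start. The barrier rests on a single starting conformer. The guess for the barrier, 9.0 kcal/mol, was 0.8 kcal/mol too high. The second minimum sits 2.0 kcal/mol below the first, which leaves a return barrier of 10.2 kcal/mol. On end minus start the forecaster gave -18.0 kcal/mol, which is 16.0 kcal/mol too low. The potential imitates ωB97M-V/def2-TZVPD. Turning to the geometry, at the saddle point C6 stands opposite P4, and O1 opposite C2. Pd3-C6 moves from 2.33 Å in the first minimum to 2.14 Å in the transition structure and to 2.06 Å in the second minimum. For the forming bond at the saddle point the forecast stood at 2.25 Å, 0.11 Å too long. In the first minimum C6-B5 is 1.66 Å, at the transition state 2.03 Å. For the breaking bond at the transition state the forecast was 1.85 Å, 0.18 Å too short. In the first minimum the angle Pd3-C6-B5 is 84°, at the transition state 78°. In the first minimum Pd3-O1 is 2.15 Å, at the saddle point 2.18 Å. B5-O1 goes from 1.54 Å in the first minimum to 1.46 Å at the saddle point and to 1.40 Å in the second minimum. At the saddle point Pd3-P4 reads 2.32 Å; it is 2.29 Å in the first minimum and 2.36 Å in the second minimum. No further arrangement of the groups round palladium was computed.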